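A: On seeing `[CH:1](/c1ccc(O)c2ccccc21)=[CH:7]\C(=O)c1ccco1.[CH:8]1C[CH:5]=[CH:4][CH:6]=1.N(C(NC1CCCCC1)=S)c1cc(C(F)(F)F)cc(C(F)(F)F)c1>>c1ccc2c([C@@H:1]3[C@H:5]4[CH:4]=[CH:6][C@@H:8]([C@H:7]3C(c3ccco3)=O)C4)ccc(O)c2c1.c1(C(F)(F)F)cc(cc(NC(NC2CCCCC2)=S)c1)C(F)(F)F`, the forecaster pictured the cyclopentadiene adding across the double bond beside the carbonyl group in one uneven act.

B: In kind, the step is a Diels-Alder reaction of an unsaturated carbonyl compound with a thiourea beside it. What did the forecaster have to go on?

A: The forecaster was given the drawings, the changing bonds, the method and what was asked, and no number.

B: What was the thiourea expected to do?

A: It should donate its two nitrogen-bound hydrogens to the carbonyl oxygen and polarize the alkene.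

B: Which end of the alkene would the diene attack?

A: The forecaster reasoned that C1 would be the electrophilic end and that the diene would attack there. C1-C5 should be clearly shorter than C7-C8.

B: Would anything temper that imbalance?

A: The naphthyl group on C1 should hinder close approach. Its hydroxyl-bearing ring should donate into the carbonyl side and leave C1 less electrophilic. The forecaster concluded that the geometry would be moderately asynchronous and short of extreme.

B: And what would set the height of the barrier?

A: The forecaster argued that the aryl group on C1 would add cost. It thought that losing the conjugation between the naphthol and the carbonyl side would raise the barrier. The binding of the thiourea should lower it again.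

B: Now the calculation. What lies behind its numbers?

A: The source of the energies and geometries is a neural network potential named OrbMol v2. The potential was fitted to ωB97M-V/def2-TZVPD. A small network trained on related steps at the potential's target DFT level corrected both geometries and energies. Counting starts at the minimum at the start of the path, with gas-phase electronic energy; at the reactant end the molecules lie together as one complex.

B: How does the step stand overall?

A: The two sides differ by a -20.6 kcal/mol reaction energy between the minima at either end, with the products together as one complex.

B: And how high is the step?

A: The saddle point stands at a barrier that comes to 17.0 kcal/mol. The blind guess of 17.0 kcal/mol for the barrier is exactly the calculated value. The start is one located arrangement of the partners, in one conformer, which need not be the lowest.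

B: Take the new bond at C1 next.

A: The structures give a C1-C5 distance of 1.57 Å at the end of the path and C1-C5 measuring 2.07 Å in the transition state. The forecast of 2.12 Å for C1-C5 is 0.05 Å longer than the calculated value.

B: How far have the bonds changed at the saddle point?

A: GFN2-xTB supplied the bond orders, of Wiberg's kind. The two new bonds appear as C1-C5 with a bond order of 0.38 at the transition state and C7-C8 with a bond order of 0.22. In the alkene part the computation gives C7-C1 with a bond order of 1.38. In the diene part it has C5-C4 with a bond order of 1.42, C4-C6 with a bond order of 1.39 and C6-C8 with a bond order of 1.51.

B: That leaves the length of the new bond at C7.

A: The optimised structures have C7-C8 measuring 1.57 Å at the path's end and C7-C8 measuring 2.37 Å at the transition state. The forecast of 2.60 Å for C7-C8 is 0.23 Å longer than the calculated value. The drawing leaves out a hydrogen bond from a hydrogen on nitrogen of the aryl cyclohexyl thiourea to a carbonyl oxygen, present at all three points. The carbonyl group on the alkene lies under the diene (endo), and the other approach is not told here.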